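Notes on this one, for later use. The forecaster had the structures, the bonds that change, the level, the medium and the question, and it had no number of the calculation. The step as drawn: `C/[N:7]=[CH:4]/[O:2][C:1](=O)c1cccc(C(F)(F)F)c1>>C[N:7]([CH:4]=[O:2])[C:1](=O)c1cccc(C(F)(F)F)c1`. As drawn, from left to right, this step is a Mumm rearrangement.

First, the drawing. N7 carries a methyl group and is doubly bonded to C4. C4 carries one hydrogen and O2. O2 is joined to C1, the carbonyl carbon of the acyl group, and C1 sits on a benzene ring that bears the trifluoromethyl group. N7-C1 forms and O2-C1 breaks, so the acyl group moves from oxygen to nitrogen. In the drawing C4-O2 rises to a double bond and C4-N7 drops to a single bond. N7, C4, O2 and C1 lie in one short chain.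

The forecaster pictured N7 attacking C1 with its lone pair as O2-C1 was cleaved. It reasoned that both bond changes would run through one cyclic arrangement of that chain in a single concerted motion. The forecaster expected the trifluoromethyl group to make C1 somewhat more electrophilic and, mistakenly, the departing fragment a better leaving group: the trifluoromethyl group sits on the migrating acyl group, not on the O2 fragment that leaves C1. It expected both effects to shave the barrier. The methyl group should add slightly to the nucleophilicity of N7. Against this it expected poor orbital overlap in the cyclic transition state to keep the step costly. The forecaster inferred a barrier figure from that balance.

For the transition state, the forecaster expected the two bonds to have changed to a like degree. It also guessed a length for each of them. The forming bond should be slightly longer than the breaking one in that geometry. It reasoned that the energy released by the step would push the transition state toward the reactant. It thought the tight cyclic geometry would constrain both distances. The forecaster concluded that the transition state would be central.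

Now the calculation, energies first. Convention for all of them: barriers are counted from the minimum at the reactant end of the path; unless something else is named they are given in electronic energy, in the gas phase, at ωB97M-V/def2-TZVP//B3LYP-D3(BJ)/def2-SVP. For the climb to the saddle point the calculation gives a 22.7 kcal/mol barrier in electronic energy above the minimum at the reactant end of the path at ωB97M-V/def2-TZVP//B3LYP-D3(BJ)/def2-SVP in the gas phase. The blind forecast of 28.0 kcal/mol for the barrier in electronic energy above the minimum at the reactant end of the path at ωB97M-V/def2-TZVP//B3LYP-D3(BJ)/def2-SVP in the gas phase came out 5.3 kcal/mol too high. The step as a whole carries a reaction energy in electronic energy between the minima at the two ends of the path at ωB97M-V/def2-TZVP//B3LYP-D3(BJ)/def2-SVP in the gas phase that comes to -15.6 kcal/mol.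

Next the geometry. The breaking bond starts from O2-C1 measuring 1.40 Å at the reactant end of the path. The optimised saddle point has O2-C1 measuring 1.81 Å at the transition state. The forecast of 1.85 Å for O2-C1 came out 0.04 Å too long, which counts as a hit. The forming bond ends as N7-C1 measuring 1.42 Å at the product end of the path, and at the saddle point the structure shows N7-C1 measuring 1.90 Å at the transition state. The forecast of 1.95 Å for N7-C1 came out 0.05 Å too long, which counts as a hit.

This structure is a true saddle point, with a single imaginary frequency of 390i cm-1. Both drawn bond changes take part in that motion: of the stretching of the two forming and breaking bonds in the imaginary mode, N7-C1 makes up 44%, and of the stretching of the two forming and breaking bonds in the imaginary mode, O2-C1 makes up 56%.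

Then the electronic side, where the charges are IAO charges and the bond orders are of Wiberg's kind, in the IAO basis, at B3LYP-D3(BJ)/def2-SVP. Charges on the reacting atoms start with -0.32 e on N7 at the reactant end of the path, -0.34 e on O2 and 0.53 e on C1. The same atoms then carry -0.26 e on N7 at the transition state, -0.44 e on O2 and 0.48 e on C1.

The two bonds inside the chain that the drawing shows shifting between double and single appear as C4-O2 with a bond order of 1.32 and C4-N7 with a bond order of 1.60. The bonds to C1 appear as N7-C1 with a bond order of 0.42 and O2-C1 with a bond order of 0.45. How far has each come? N7-C1 stands at 40% of its change in bond order, and O2-C1 stands at 51% of its change in bond order. The two forming and breaking bonds have made 45% of their change in bond order on average, with a synchronicity of 0.87 at the transition state. The blind forecast that the transition state would be central holds: the saddle point is central.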